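As drawn, the reactant `O[C@@:9]12C[C@H:1]([CH3:2])[C@@H:8]1C2` is a bicycle in which a three-membered ring and a four-membered ring share one edge, the bond C9-C8. C9 carries the hydroxyl group. C1 is a member of the four-membered ring and is joined to C8; it carries the methyl carbon C2 and the hydrogen H1. The products are `O[C+:9]1C[C-:1]=[CH:8]C1`, a five-membered ring drawn with a positive formal charge at C9 and a negative one at C1, and methane, `C`.

The bond changes can be read from these two drawings. C9-C8 breaks, so the two small rings open into a single five-membered ring. C2-C1 breaks and C1-H1 breaks, which leaves C1 with ring neighbours alone. C2-H1 forms, and the methyl group leaves with the hydrogen as methane. C1-C8 rises to a double bond. All of this is written as one step through one saddle point, located at B3LYP-D3(BJ)/def2-SVP along with the minima on both sides of it; each further level enters as a single point on those structures.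

Two questions are then open. How high is the barrier of this step? And by how much does that number differ when the energies are taken at another level? For everything below, energies are given in electronic energy at B3LYP-D3(BJ)/def2-SVP in the gas phase, unless something else is named, and a barrier is counted from the minimum at the reactant end of the path.

The shifts come before the barriers. With the dispersion term left out, the calculation finds that in electronic energy in the gas phase, the change from B3LYP-D3(BJ)/def2-SVP to B3LYP/def2-SVP//B3LYP-D3(BJ)/def2-SVP moves the barrier, counted from the minimum at the reactant end of the path, by 0.3 kcal/mol, which counts as about the same. For the third level the result is that in electronic energy in the gas phase, the change from B3LYP-D3(BJ)/def2-SVP to M06-2X/def2-TZVP//B3LYP-D3(BJ)/def2-SVP raises the barrier, counted from the minimum at the reactant end of the path, by 3.3 kcal/mol.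

Now the barriers themselves, in the same order of levels. The geometry's own level yields a barrier of 92.2 kcal/mol in electronic energy above the minimum at the reactant end of the path at B3LYP-D3(BJ)/def2-SVP in the gas phase. The single points next give a barrier of 91.8 kcal/mol in electronic energy above the minimum at the reactant end of the path at B3LYP/def2-SVP//B3LYP-D3(BJ)/def2-SVP in the gas phase. The third entry is a barrier of 95.4 kcal/mol in electronic energy above the minimum at the reactant end of the path at M06-2X/def2-TZVP//B3LYP-D3(BJ)/def2-SVP in the gas phase.

The reaction energies are a separate matter, since they concern the two minima only. What does the loss of methane cost between these end points? The starting level has a 63.3 kcal/mol reaction energy in electronic energy between the minima at the two ends of the path at B3LYP-D3(BJ)/def2-SVP in the gas phase. Next stands a 61.7 kcal/mol reaction energy in electronic energy between the minima at the two ends of the path at B3LYP/def2-SVP//B3LYP-D3(BJ)/def2-SVP in the gas phase. The series closes with a 67.0 kcal/mol reaction energy in electronic energy between the minima at the two ends of the path at M06-2X/def2-TZVP//B3LYP-D3(BJ)/def2-SVP in the gas phase.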